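Note to self: this one starts at the reactant end of the path, with every bond as drawn on the left here: `CCC[C:1]#[N+:5][CH-:7]/[CH:6]=[CH:10]\[CH3:4]>>CCC/[CH:1]=[N:5]/[CH:7]=[CH:6]\[CH:10]=[CH2:4]`.

On that left side C1 carries the propyl chain and is triple-bonded to N5, which holds the formal plus charge. N5 is singly bonded to C7, the carbon with the formal minus charge. C7 is bonded to C6, C6 is double-bonded to C10, and C10 carries C4, a methyl carbon, one of whose hydrogens is H4.

As drawn, from left to right, this step is a [1,6] shift of hydrogen from a methyl group, cis to the dipole on the far carbon of the vinyl group, to the nitrile carbon of a C-vinyl nitrile ylide, giving a 2-azatriene.

Read the chain from the hydrogen's side: C4, C10, C6, C7, N5, C1. H4 starts at one end of those six atoms and is drawn at the other. H4-C1 forms and H4-C4 breaks. The neighbours among the carbons and the nitrogen stay the same on both sides of the arrow; what moves along the chain is the bond type. C4-C10 rises to a double bond, C10-C6 drops to a single bond, and C6-C7 rises to a double bond. On the right side C1 carries the former H4 and is double-bonded to N5, C4 is a methylene end, and the formal charges are gone.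

For these notes, unless something else is named, an energy here is an electronic energy at B3LYP-D3(BJ)/def2-SVP in the gas phase and a barrier is counted from the minimum at the reactant end of the path. Likewise, charges are IAO charges and bond orders are Wiberg bond orders in the IAO basis.

Now look at H4, sitting between C4 and C1. How far does it stand from each of them at the low end of the stretch? Once 3% of the stretch of the path in which the bonds change lies behind, the electronic energy at B3LYP-D3(BJ)/def2-SVP in the gas phase has come to 3.6 kcal/mol above the minimum at the reactant end of the path; H4-C1 measures 2.03 Å (bond order 0.06), H4-C4 measures 1.11 Å (0.89).

Stay with H4-C1 and H4-C4. What do their lengths and bond orders come to further along? Once 50% of that stretch lies behind, the energy has come to 9.5 kcal/mol; H4-C1 measures 1.56 Å (bond order 0.25), H4-C4 measures 1.19 Å (0.69).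

Where does the transition state lie? The transition state lies at 58% of the stretch of the path in which the bonds change. And how far have the bonds come there? Judged by how far the bond changes have come at the transition state, 43% on average (under 40% early, over 60% late), the transition state is central; the per cent of the stretch says where it lies on the way, which is another measure. Along the path the bonds change in one stage.

How high is the barrier? The path has a barrier that comes to 10.4 kcal/mol above the minimum at the reactant end of the path, in electronic energy at B3LYP-D3(BJ)/def2-SVP in the gas phase. Beside it stands a barrier that comes to 13.1 kcal/mol above the minimum at the reactant end of the path, in electronic energy at ωB97M-V/def2-TZVP//B3LYP-D3(BJ)/def2-SVP in the gas phase.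

Note that the point at 50% of the stretch of the path in which the bonds change is not the path's end: its energy stands 31.8 kcal/mol above the minimum at the product end of the path. The step as a whole comes with a reaction energy that comes to -22.3 kcal/mol between the minima at the two ends of the path, in electronic energy at B3LYP-D3(BJ)/def2-SVP in the gas phase.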